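`CO[C:5]([CH:1]=[CH2:3])=[CH2:7].CN(C)C(=O)[CH:2]=[CH2:9]`

A student asks: if I exchange the group on C5 of the diene, what else moves along with the barrier of the ring-forming step?

Let us begin with the drawings and use the methoxy member as our model: `CO[C:5]([CH:1]=[CH2:3])=[CH2:7].CN(C)C(=O)[CH:2]=[CH2:9]>>CO[C:5]1=[CH:1][CH2:3][CH2:9][C@H:2](C(=O)N(C)C)[CH2:7]1`. In the diene `[CH2:3]=[CH:1][C:5](=[CH2:7])OC`, C5 carries the methoxy group and is bonded to C1 and C7. C7 is a methylene end, and C3, bonded to C1, is a methylene end as well. In the amide `[CH2:9]=[CH:2]C(=O)N(C)C`, C2 carries the dimethylamide group and C9 is a methylene end. The group that varies therefore sits on a diene atom that takes up no new bond partner itself, right next to C7, which does.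

Now the bonds. Two bonds form, C3-C9 and C7-C2, and none breaks. At the transition state the reacting atoms form a ring of six atoms: C1, C3, C9, C2, C7 and C5. As drawn, C1-C5 rises to a double bond, while C3-C1, C5-C7 and C9-C2 each drop to a single bond. The product `CO[C:5]1=[CH:1][CH2:3][CH2:9][C@H:2](C(=O)N(C)C)[CH2:7]1` has a six-membered ring, and its group stays on C5.

All five members share this scheme of bonds, and the amide is the same in each. What differs is the diene: `[CH2:3]=[CH:1][C:5](=[CH2:7])OC` for the methoxy member, `[CH2:3]=[CH:1][C:5](=[CH2:7])Cl` for the chloro member, `[CH2:3]=[CH:1][C:5](=[CH2:7])C(F)(F)F` for the trifluoromethyl member, `[CH2:3]=[CH:1][C:5](=[CH2:7])F` for the fluoro member and `[CH2:3]=[CH:1][C:5](=[CH2:7])C` for the methyl member. Sort them by the atom that the group binds to C5. Oxygen stands there in the methoxy member. A halogen stands there in the chloro and fluoro members. Carbon stands there in the trifluoromethyl and methyl members, bearing three fluorines in the one and three hydrogens in the other.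

That makes three groups by drawing alone, and it leaves the real questions open. How high is the barrier in each member? Which quantity moves along with it: a distance at the transition state, the progress of a forming bond, or the energy of the whole step? We will take them one at a time.

The barriers come before anything else, and they need a convention: the level is ωB97M-V/def2-TZVP//B3LYP-D3(BJ)/def2-SVP in the gas phase and the energies are given in electronic energy, unless something else is named; a barrier is counted from the separated molecules. The calculation places the members in rising order of the barrier in electronic energy above the separated molecules at ωB97M-V/def2-TZVP//B3LYP-D3(BJ)/def2-SVP in the gas phase: the trifluoromethyl member, 13.2 kcal/mol; the chloro member, 15.7 kcal/mol; the fluoro member, 17.2 kcal/mol, and the methyl member, 17.4 kcal/mol, about the same; the methoxy member, 19.0 kcal/mol. The five barriers cover a range of 5.8 kcal/mol between the lowest and the highest value of the barrier in electronic energy above the separated molecules at ωB97M-V/def2-TZVP//B3LYP-D3(BJ)/def2-SVP in the gas phase in the series.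

Now the geometry of the saddle point. Each member has two forming bonds there, C3-C9 and C7-C2, and each of them has a distance to read. The optimised structures have 2.05 Å for C3-C9 and 2.42 Å for C7-C2 at the transition state of the methoxy member, 2.11 Å for C3-C9 and 2.41 Å for C7-C2 at the transition state of the chloro member, and 2.15 Å for C3-C9 and 2.39 Å for C7-C2 at the transition state of the trifluoromethyl member. The remaining two have 2.08 Å for C3-C9 and 2.45 Å for C7-C2 at the transition state of the fluoro member, and 2.09 Å for C3-C9 and 2.43 Å for C7-C2 at the transition state of the methyl member. Does the C3-C9 distance go along with the barrier here?

Among the five members, in every pair that differs in both, the lower barrier in electronic energy above the separated molecules at ωB97M-V/def2-TZVP//B3LYP-D3(BJ)/def2-SVP in the gas phase goes with the longer C3-C9 distance at the transition state; in three further pairs the barrier differs though that distance does not.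

Distance is one measure of a forming bond, and bond order is another. By bond order is meant the Wiberg bond order in the IAO basis, at B3LYP-D3(BJ)/def2-SVP. As for where the saddle point lies on the path, the transition state is early in all five members. How far has C3-C9 come in each member? In the calculation, C3-C9 stands at 46% of its change in bond order at the transition state of the methoxy member, C3-C9 stands at 42% of its change in bond order at the transition state of the chloro member, and C3-C9 stands at 39% of its change in bond order at the transition state of the trifluoromethyl member. Beside these, C3-C9 stands at 44% of its change in bond order at the transition state of the fluoro member, and C3-C9 stands at 44% of its change in bond order at the transition state of the methyl member. The other new bond, C7-C2, gets the same question. Here, C7-C2 stands at 29% of its change in bond order at the transition state of the trifluoromethyl member, and C7-C2 stands at 30% of its change in bond order at the transition state of the methoxy member.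

Now the whole step, from the separate molecules of the diene and the amide to the ring. The calculation gives a reaction energy for the methoxy member of -47.7 kcal/mol in electronic energy between the separate, relaxed molecules of the two sides at ωB97M-V/def2-TZVP//B3LYP-D3(BJ)/def2-SVP in the gas phase. Next comes a reaction energy for the chloro member of -49.0 kcal/mol in electronic energy between the separate, relaxed molecules of the two sides at ωB97M-V/def2-TZVP//B3LYP-D3(BJ)/def2-SVP in the gas phase. Beside it stands a reaction energy for the trifluoromethyl member of -50.7 kcal/mol in electronic energy between the separate, relaxed molecules of the two sides at ωB97M-V/def2-TZVP//B3LYP-D3(BJ)/def2-SVP in the gas phase. Then there is a reaction energy for the fluoro member of -48.1 kcal/mol in electronic energy between the separate, relaxed molecules of the two sides at ωB97M-V/def2-TZVP//B3LYP-D3(BJ)/def2-SVP in the gas phase. Finally, we have a reaction energy for the methyl member of -47.8 kcal/mol in electronic energy between the separate, relaxed molecules of the two sides at ωB97M-V/def2-TZVP//B3LYP-D3(BJ)/def2-SVP in the gas phase. Does the reaction energy go along with the barrier here?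

Among the five members, in every pair that differs in both, the lower barrier in electronic energy above the separated molecules at ωB97M-V/def2-TZVP//B3LYP-D3(BJ)/def2-SVP in the gas phase goes with the lower reaction energy between the separate, relaxed molecules of the two sides; in three further pairs the barrier differs though the reaction energy does not.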